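One look at `O=[N+]([O-])c1ccc([N:7]=[N+:4]=[N-:9])cc1.C/[CH:6]=[CH:5]\C=O>>C[C@H:6]1[N:9]=[N:4][N:7](c2ccc([N+](=O)[O-])cc2)[C@H:5]1C=O` sends the eye to the aldehyde group on C5. The step drawn here, read from left to right, is a 1,3-dipolar cycloaddition of an azide to an alkene. Partner A is `[N-:9]=[N+:4]=[N:7]c1ccc([N+](=O)[O-])cc1`, which bears N4, N7 and N9, and partner B is `C/[CH:6]=[CH:5]\C=O`, which bears C5 and C6. On the drawing, C5 carries the aldehyde group and C6 carries the methyl group, while N7 carries the ring with the nitro group and N9 stands at the open end of the nitrogen chain. Two bonds form, N7-C5 and N9-C6, and they close a ring of five atoms. N7-N4 and C5-C6 each drop to a single bond.

The forecaster reasoned that the aldehyde group would leave the double bond of partner B poor in electrons. It thought the main traffic would run from a filled orbital of partner A into the empty orbital of partner B. The forecaster expected that empty orbital to be largest on C6, and it mistook N9 for the most nucleophilic end of partner A, which in an azide is the substituted nitrogen, N7. It concluded that N9-C6 should be the shorter of the two new bonds at the transition state, and that N7-C5 should be longer. The forecaster argued that the nitro group would weaken partner A as a donor, and it thought the methyl group on C6 would work against the reaction as well. Both effects were expected to raise the barrier above the complex of the two partners. The forecaster reasoned that both new bonds would still be long at the transition state. The forecaster judged the transition state central because the shorter bond would already be well developed.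

Now to the calculation, starting with the shape of the step. It locates a saddle point with a single imaginary frequency of 368i cm-1. The path runs in one stage. The optimised structure has an N7-C5 distance of 2.19 Å at the transition state. The forecast of 2.35 Å for N7-C5 turned out 0.16 Å too long. The second new bond shows an N9-C6 distance of 1.99 Å. The forecast of 2.10 Å for N9-C6 turned out 0.11 Å too long, which counts as a hit. For comparison, the product has an N7-C5 distance of 1.46 Å at the product end of the path and an N9-C6 distance of 1.48 Å.

Distances are one way to read the structure, and bond orders are another. Charges are IAO charges and bond orders are Wiberg bond orders in the IAO basis, at B3LYP-D3(BJ)/def2-SVP. Back at the transition state, the new bonds stand at an N7-C5 bond order of 0.30 at the transition state and an N9-C6 bond order of 0.45. The bonds already present in the partners stand at an N7-N4 bond order of 1.40, a C5-C6 bond order of 1.41 and an N9-N4 bond order of 2.04. N7-C5 has covered 31% of the way to its product bond order, and N9-C6 has covered 45% of the way to its product bond order. The two forming bonds have made 38% of their change in bond order on average. The blind forecast that the transition state would be central does not hold: the saddle point is early.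

Next, the orbitals of the two molecules. Partner A brings the HOMO of partner A at -7.1 eV at B3LYP-D3(BJ)/def2-SVP and the LUMO of partner A at -2.7 eV at B3LYP-D3(BJ)/def2-SVP. Partner B brings the HOMO of partner B at -6.9 eV at B3LYP-D3(BJ)/def2-SVP and the LUMO of partner B at -1.7 eV at B3LYP-D3(BJ)/def2-SVP. Across the pair, the gap from the HOMO of partner B to the LUMO of partner A at B3LYP-D3(BJ)/def2-SVP, 4.1 eV, is smaller than the gap from the HOMO of partner A to the LUMO of partner B at B3LYP-D3(BJ)/def2-SVP, 5.4 eV. As for the charge between the two molecules, partner A has taken up 0.08 e of charge at the transition state, and partner B has given up 0.08 e of charge at the transition state. The forecast that the main traffic would run from partner A into partner B does not hold at this level. On the alkene carbons, the path starts from C5 with a charge of -0.20 e at the reactant end of the path and arrives at C5 with a charge of -0.15 e at the transition state. Its neighbour starts from C6 with a charge of -0.07 e at the reactant end of the path and arrives at C6 with a charge of -0.09 e at the transition state.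

That leaves the energy, the question a chemist planning this reaction cares about most. What follows is electronic energy at ωB97M-V/def2-TZVP on geometries from B3LYP-D3(BJ)/def2-SVP in the gas phase, with each barrier counted from the complex of the two partners, wherever nothing else is named. Over the whole step, the calculation gives a reaction energy of -24.4 kcal/mol in electronic energy between the minima at the two ends of the path at ωB97M-V/def2-TZVP//B3LYP-D3(BJ)/def2-SVP in the gas phase. Bending the molecules into shape has its price, starting with 24.1 kcal/mol of electronic energy to distort partner A into its transition-state shape at B3LYP-D3(BJ)/def2-SVP in the gas phase. The alkene partner asks for 9.5 kcal/mol of electronic energy to distort partner B into its transition-state shape at B3LYP-D3(BJ)/def2-SVP in the gas phase. Once the two are in place, they show an electronic interaction energy of -20.5 kcal/mol between the two distorted partners at the transition state at B3LYP-D3(BJ)/def2-SVP in the gas phase. The 24.1 kcal/mol of electronic energy to distort partner A, the 9.5 kcal/mol of electronic energy to distort partner B and the electronic interaction energy of -20.5 kcal/mol between them add up to the barrier of 13.1 kcal/mol in electronic energy above the separated molecules at B3LYP-D3(BJ)/def2-SVP in the gas phase. Counted from the complex of the two partners, the climb comes out as a 23.7 kcal/mol barrier in electronic energy above the complex of the two partners at ωB97M-V/def2-TZVP//B3LYP-D3(BJ)/def2-SVP in the gas phase. The blind forecast of 20.5 kcal/mol for the barrier in electronic energy above the complex of the two partners at ωB97M-V/def2-TZVP//B3LYP-D3(BJ)/def2-SVP in the gas phase turned out 3.2 kcal/mol too low.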